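The 2-pyridyl member: `C[SiH:7](C)[O:5]/[C:1](C(F)(F)F)=[CH:8]\[C:2](c1ccccn1)=[O:6]>>C[SiH:7](C)[O:6]/[C:2](c1ccccn1)=[CH:8]\[C:1](C(F)(F)F)=[O:5]`

The difluoromethyl member: `C[SiH:7](C)[O:5]/[C:1](C(F)(F)F)=[CH:8]\[C:2](C(F)F)=[O:6]>>C[SiH:7](C)[O:6]/[C:2](C(F)F)=[CH:8]\[C:1](C(F)(F)F)=[O:5]`

The two reactions shown share their class: either one, taken from left to right as drawn, is a 1,5-shift of a silyl group between the two oxygens of a silyl enol ether of a 1,3-dicarbonyl compound.

Both reactions are built on one chain of five atoms, running from O5 through C1, C8 and C2 to O6, with a trifluoromethyl group on C1 and a dimethylsilyl group whose silicon is Si7. On the left-hand side of each reaction stands a silyl enol ether: Si7 is bonded to O5, C1 and C8 share a double bond, and C2 is a ketone carbon double-bonded to O6. The right-hand side is again a silyl enol ether, now with its silyl group on the other oxygen and its ketone at the other end of the chain. O6-Si7 is the new bond there, and O5-Si7 is lost. C2-C8 rises to a double bond, and C1-O5 rises to a double bond. O6-C2 drops to a single bond, and C8-C1 drops to a single bond.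

The one group that is changed stands on C2. In the 2-pyridyl member it is a pyridine ring, joined to C2 through the ring carbon next to the ring nitrogen. In the difluoromethyl member it is a carbon bearing two fluorines and one hydrogen. C2 is an atom whose bonds change, and the group stands directly on it on both sides: on the ketone carbon at the left, on the enol ether carbon at the right.

Either member's reaction energy is a difference between the reactant and the product, each at its lowest located minimum: right-hand side less left-hand side; the structures of reactants and products were optimised once, at B3LYP-D3(BJ)/def2-SVP, and both levels use them; only the level changes; the reaction energies stay electronic and in the gas phase; a difference of 1.0 kcal/mol or less is too close to call; above that, the lower reaction energy is the more negative or less positive one.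

At M06-2X/def2-TZVP the reaction energy of the 2-pyridyl member is 1.9 kcal/mol and that of the difluoromethyl member -0.2 kcal/mol, so that the difluoromethyl member lies 2.1 kcal/mol lower.

The reaction energies at ωB97M-V/def2-TZVP are 1.8 kcal/mol (the 2-pyridyl member) and 0.0 kcal/mol (the difluoromethyl member); the two differ by 1.8 kcal/mol, with the difluoromethyl member the lower.

Run the difluoromethyl member's reaction forwards and the 2-pyridyl member's backwards, on paper: the energy of that exchange is the difluoromethyl member's reaction energy less the 2-pyridyl member's.

On going from M06-2X/def2-TZVP to ωB97M-V/def2-TZVP the reaction energy of the 2-pyridyl member shifts by -0.1 kcal/mol, the one of the difluoromethyl member by +0.2 kcal/mol; the difference reads -2.1 kcal/mol at M06-2X/def2-TZVP and -1.8 kcal/mol at ωB97M-V/def2-TZVP and so changes by 0.3 kcal/mol.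

For 41 pairs from 50 reactions of the class, one reaction energy shifts by 0.1 kcal/mol and a pair's difference by 0.1 kcal/mol (median sizes); in eight pairs out of ten the difference changes by 0.2 kcal/mol at most; for the 10 pairs that can be ranked at M06-2X/def2-TZVP, the ranking at ωB97M-V/def2-TZVP is the same in 9, reversed in none and too close to call in 1; that count includes this pair.

Given a further pair from this class, estimate the difference at ωB97M-V/def2-TZVP by the one at M06-2X/def2-TZVP; eight times out of ten the two lie within 0.2 kcal/mol; the lower member stays the lower in 9 of 10 pairs that can be ranked; single reaction energies are shifted no more than differences in this class: 0.1 kcal/mol against 0.1 kcal/mol in the median; whether either level is right in itself, these counts do not say.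

Held against that rule, this pair's difference changes by 0.3 kcal/mol, outside the rule's 0.2 kcal/mol; the difluoromethyl member stays the lower member, at M06-2X/def2-TZVP and at ωB97M-V/def2-TZVP.

How often such an estimate holds was counted on some computed cases of the class; for further cases it may hold less often.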